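The starting molecule is an open chain: a methyl imidate carbon carrying a methoxy group and an imine nitrogen, joined to an alkene carbon that bears an amino group, with a methyl-substituted alkene end beyond it.

`[H]/N=[C:4]([O:5]C)/[C:7](N)=[CH:1]\C>>C[O:5][CH:1](C)[C:7](N)=[C:4]=N`

In the product the methoxy group sits on the former alkene end, and the chain ends in a cumulated carbon-carbon-nitrogen unit. As drawn, C1-O5 forms and C4-O5 breaks, the methoxy oxygen crossing within a ring of four atoms.

Atom by atom, the IAO charge, at B3LYP-D3(BJ)/def2-SVP, in e at the reactant end of the path, then at the transition state, then at the product end: C1 -0.21, 0.09, 0.12; C7 0.07, -0.10, -0.04; C4 0.34, 0.27, 0.14; O5 -0.35, -0.38, -0.39.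

C7 is the middle carbon of the chain, the one that carries the amino group and sits between the imidate carbon and the alkene end; among the labelled atoms C7 has become more negative by 0.17 e on the way to the transition state, more than any other. C1 is the alkene end itself, with one hydrogen and one methyl group on it, and it is the carbon that receives the methoxy oxygen; on the way to the transition state C1 has become more positive by 0.30 e: the largest such shift among the labelled atoms. By the transition state the larger part of the shift in charge on the labelled atoms has taken place.

Once more in the order reactant end of the path, transition state, product end, the bonds that change have these Wiberg orders (IAO basis, at B3LYP-D3(BJ)/def2-SVP): C1-O5 0.01, 0.48, 0.96; C4-O5 1.03, 0.52, 0.01; C7-C1 1.73, 1.21, 0.95; C4-C7 0.99, 1.36, 1.72.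

O5 is the methoxy oxygen and keeps its methyl group throughout. Over the bonds that form or break (C1-O5 and C4-O5), and not over those that only change their order, the synchronicity at the transition state comes to 1.00; at 1 all of them would have gone through the same share of their change in bond order. Added up over the changing bonds that end at one atom, the Wiberg orders at the reactant end of the path, at the transition state and at the product end come to: C7 (C7-C1 and C4-C7): 2.72, 2.57, 2.67, lowest at the transition state; C1 (C1-O5 and C7-C1): 1.74, 1.69, 1.91, at the transition state neither lowest nor highest by as much as 0.10.

For this transfer of the methoxy group from the imidate carbon to the alkene end, the calculation finds a barrier of 75.6 kcal/mol in electronic energy above the minimum at the reactant end of the path at ωB97M-V/def2-TZVP//B3LYP-D3(BJ)/def2-SVP in the gas phase.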